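Notes to self on the ring closure of `C/[N:7]=[C:4](\C)[C:1](N)=[C:5]=O` to `C[N:7]1[C:5](=O)[C:1](N)=[C:4]1C`.

Bonds, by label. N7-C5 forms; it is the only new bond, and nothing is broken outright. In the drawing of the reactant, N7 is double-bonded to C4, C4 is single-bonded to C1, and C1 is double-bonded to C5, which carries the oxygen. N7 and C5 are therefore the two ends of a chain of four atoms, and joining them closes a ring of four atoms: N7, C4, C1, C5. The rest is a reshuffle inside that chain. C4-N7 drops to a single bond. C1-C4 rises to a double bond. C1-C5 drops to a single bond. The amino group stays on C1, one methyl group stays on C4, the other stays on N7, and the oxygen stays double-bonded to C5 on both sides of the arrow.

Questions to carry along the path. How high is the climb? Where on the path does the transition state lie? Do the four bond changes come in one go or in separate stages? How close have N7 and C5 come at each stop?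

Conventions, so I do not trip over them when rereading: bond orders are Wiberg bond orders in the IAO basis and charges are IAO charges. For the energies, barriers are counted from the minimum at the reactant end of the path; unless something else is named they are given in electronic energy, in the gas phase, at B3LYP-D3(BJ)/def2-SVP.

Now walk from the reactant end. The thing to watch is the gap between N7 and C5, together with the energy paid at that spot. On the way up, the calculation gives a stop where at 27% of the stretch of the path in which the bonds change the electronic energy at B3LYP-D3(BJ)/def2-SVP in the gas phase is 6.9 kcal/mol above the minimum at the reactant end of the path, with N7-C5 at 2.15 Å (bond order 0.27).

Next question: where is the top? According to the calculation, the transition state lies at 46% of the stretch of the path in which the bonds change. As a label for that position, judged by how far the bond changes have come, the transition state is central. For the height, the calculation gives a 9.1 kcal/mol barrier in electronic energy above the minimum at the reactant end of the path at B3LYP-D3(BJ)/def2-SVP in the gas phase. A single-point check on the same geometry gives a 10.8 kcal/mol barrier in electronic energy above the minimum at the reactant end of the path at ωB97M-V/def2-TZVP//B3LYP-D3(BJ)/def2-SVP in the gas phase.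

On the question of stages, along the path the bonds change in one stage. For the new bond itself, the calculation finds that N7-C5 reaches half of its change at 50% of the stretch of the path in which the bonds change.

Past the top, look again at the same two things: the distance across the ring between N7 and C5, and what is left of the energy. On the product side, at 75% of the stretch of the path in which the bonds change the electronic energy at B3LYP-D3(BJ)/def2-SVP in the gas phase is 3.5 kcal/mol above the minimum at the reactant end of the path, with N7-C5 at 1.54 Å (bond order 0.85).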